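How far does the barrier of a ring opening move when one group on the ring is exchanged?

The cyclopropyl member runs as `FC(F)(F)[C:3]1=[N:6][C@H:9](C2CC2)[CH2:8]1>>FC(F)(F)[C:3](/[N:6]=[CH:9]/C1CC1)=[CH2:8]`. The propanoyl member runs as `CCC(=O)[C@H:9]1[CH2:8][C:3](C(F)(F)F)=[N:6]1>>CCC(=O)/[CH:9]=[N:6]/[C:3](C(F)(F)F)=[CH2:8]`. Each reactant holds a four-membered ring of one nitrogen and three carbons, and a trifluoromethyl group stands on the ring carbon that is double-bonded to nitrogen. In each member C8-C9 breaks and the ring opens. N6-C9 rises to a double bond, C8-C3 rises to a double bond, and C3-N6 drops to a single bond.

The two reactions differ at C9 alone, which carries a cyclopropyl group in one member and a propanoyl group in the other. C9 is one end of the breaking bond: the change sits directly on a reacting atom. What does the exchange do to the barrier? And what differs at the two transition states?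

The setting, unless another is named: electronic energy, ωB97M-V/def2-TZVP//B3LYP-D3(BJ)/def2-SVP, the gas phase, with a barrier measured from the reactant at its lowest located minimum. How high are the two barriers? For the change from the propanoyl group to the cyclopropyl group, from the propanoyl member to the cyclopropyl member the barrier in electronic energy above the reactant at its lowest located minimum at ωB97M-V/def2-TZVP//B3LYP-D3(BJ)/def2-SVP in the gas phase goes down by 3.3 kcal/mol, from 35.5 kcal/mol to 32.2 kcal/mol. How do the two members stand at the level of the geometries? The barrier in electronic energy above the reactant at its lowest located minimum at B3LYP-D3(BJ)/def2-SVP in the gas phase for the cyclopropyl member, 29.2 kcal/mol, is lower than that for the propanoyl member, 31.7 kcal/mol.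

Now the transition states. Charges are IAO charges and bond orders are Wiberg bond orders in the IAO basis, at B3LYP-D3(BJ)/def2-SVP. The transition state of the propanoyl member has the s-trans shape: the oxygen of the carbonyl group on C9 lies on the side of its bond to C9 away from the forming double bond N6-C9. C8-C9 is the one bond that the drawing breaks, and C9 carries the exchanged group. How far has that bond gone at each transition state? The share of its change in bond order that C8-C9 has made at the transition state of the propanoyl member, 43%, and that at the transition state of the cyclopropyl member, 44%, are about the same. Where does each saddle point stand along the path? The transition state is central in both members.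

Where does each step end, once the open chain has formed? The reaction energy in electronic energy between the reactant and the product, each at its lowest located minimum at ωB97M-V/def2-TZVP//B3LYP-D3(BJ)/def2-SVP in the gas phase for the cyclopropyl member, -6.6 kcal/mol, is lower than that for the propanoyl member, -4.0 kcal/mol.

What charge do the two ends of the breaking bond carry at the transition state? Start with C9, the carbon that carries the exchanged group. The charge on C9 at the transition state of the cyclopropyl member, 0.07 e, is more positive than that at the transition state of the propanoyl member, -0.01 e. The other end of the breaking bond is C8. The charge on C8 at the transition state of the cyclopropyl member, -0.37 e, is more negative than that at the transition state of the propanoyl member, -0.30 e.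

Does the charge on C8 at the transition state go along with the barrier here?

In this pair the lower barrier in electronic energy above the reactant at its lowest located minimum at ωB97M-V/def2-TZVP//B3LYP-D3(BJ)/def2-SVP in the gas phase goes with the more negative charge on C8 at the transition state.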